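The bonds that form and break are read from the step itself: `[CuH:3]<-1(<-[C]2N(C=CN2c2c(cc(cc2C)C)C)c2c(C)cc(C)cc2C)<-[CH2:4]=[CH:1]1[C@@H]1Cc2c(nc(N)nc2N(C)c2ccc(cc2)OC)C1>>[Cu:3]([CH2:4][CH2:1][C@@H]1Cc2c(nc(nc2C1)N)N(C)c1ccc(cc1)OC)<-[C]1N(c2c(cc(cc2C)C)C)C=CN1c1c(C)cc(cc1C)C`. As the drawing has it, C1-H3 forms, and Cu3-H3 and Cu3-C1 break. The step is the shift of a hydride from copper to the inner carbon of a bound alkene. A full answer first reads what sits on the metal. At the start Cu3 holds a dimesityl imidazolylidene carbene. Beside that carbon, Cu3 carries H3 and holds the alkene C1-C4 side-on. C4 is a methylene carbon. C1 carries one hydrogen and a carbon of a saturated carbon ring, and that ring is fused to an aromatic ring with two nitrogens, which bears an amino group and a methyl(methoxyphenyl)amino group. The atom that travels is H3. The carbene carbon stays on Cu3 from start to end, and C4 stays attached to both Cu3 and C1. The energies and coordinates are those of a neural network potential named OrbMol v2; the potential was trained to reproduce ωB97M-V/def2-TZVPD, and geometries and energies carry a correction from a small network, which learned at that level from related steps but from none that leave copper on the end carbon. The drawing then leaves some questions open. Which alkene carbon receives H3, C1 or C4? The direction of addition was fixed by the drawing and not found by the calculation, and the direction with Cu3 on C1 is not covered here. Is the alkene the first target of the hydride in this molecule? Whether the hydride would take another group of the molecule first was not examined. Which spin state applies along the path? All three points were computed with paired spins, as a singlet. The geometry comes next, beginning with the atoms at the centre of the change. How far has H3 travelled, and does Cu3 keep its hold on C1 on the way up? Cu3-H3 is 1.58 Å in the first minimum and 1.63 Å in the transition structure, and Cu3-C1 goes from 2.07 Å in the first minimum to 2.04 Å in the transition structure. What happens to the alkene as H3 arrives? C1-C4 moves from 1.38 Å in the first minimum to 1.45 Å in the transition state, and C1-H3 is 1.59 Å in the transition structure. In the second minimum, as drawn, Cu3 is an alkyl copper centre attached to C4 and to the carbene carbon, and C1 carries the former H3. Bond lengths at the end are left out, as too few were checked. What does the climb cost, and what does the whole step release? Values are gas-phase electronic energy, measured from the starting minimum. This step has a 15.3 kcal/mol barrier. One initial conformer stands behind the barrier. Counted from the start, the final form is 19.7 kcal/mol lower, and the second minimum faces a return barrier of 35.0 kcal/mol. Electronic energies contain no zero-point energy, and a hydrogen moves in this step. Just this one step of the cycle was computed.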